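The bonds that have to be made and broken are named by the atom labels of this reaction: `C[CH:6]=[C:2]=O.CCC(C)=[C:4]=[O:8]>>CC/C(C)=[C:4]1/[C@@H:6](C)[C:2](=O)[O:8]1`.

The step drawn here, read from left to right, is a [2+2] cycloaddition of two ketenes to a 4-alkylidene beta-lactone (the diketene type).

Which bonds are new on the product side? C6-C4 forms, and C2-O8 forms.

Which bonds are gone? No atom leaves its partner here. C6-C2 drops to a single bond, and C4-O8 drops to a single bond.

What are the two molecules on the left? One ketene, `C[CH:6]=[C:2]=O`, carries a methyl group and a hydrogen on C6, and C2 is its carbonyl carbon. The other ketene, `CCC(C)=[C:4]=[O:8]`, has C4 as its carbonyl carbon and O8 as its oxygen; the carbon at the other end of its chain of double bonds carries a methyl group and an ethyl group.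

What stands on the right? The product, `CC/C(C)=C1\OC(=O)[C@@H]1C`, is a single molecule with a four-membered ring that contains one oxygen.

What sits at the reacting atoms in that product? C6 carries a hydrogen and a methyl group and is drawn as a stereocentre. C2 carries a carbonyl oxygen. C4 carries a double bond to the carbon with the methyl and ethyl groups, and that double bond is drawn with a defined geometry.

A reaction energy is the difference between the separate, relaxed molecules of the two sides; the geometries come from B3LYP-D3(BJ)/def2-SVP and stay the same at both levels; the energies are electronic, in the gas phase.

This step's reaction energy is -32.2 kcal/mol at M06-2X/def2-TZVP and -34.3 kcal/mol at ωB97M-V/def2-TZVP, a shift of -2.1 kcal/mol.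

Within the class, over 134 counted steps, the shift has a median of -1.9 kcal/mol, eight of ten from -2.5 kcal/mol to -1.3 kcal/mol; this step, one of those counted, lies inside that span.

With a further step of this class in hand, take 1.9 kcal/mol off its reaction energy at M06-2X/def2-TZVP to estimate the one at ωB97M-V/def2-TZVP; 0.6 kcal/mol is the margin, as far as that span reaches from the median; such a margin covers the move from one level to the other and says nothing of the error left at the second.

Applied to this step, the rule turns -32.2 kcal/mol into -34.1 kcal/mol (less 1.9 kcal/mol); the calculation at ωB97M-V/def2-TZVP has -34.3 kcal/mol; the difference, 0.2 kcal/mol, is inside the margin.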